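Start from the two rings as drawn, `CCC(=O)[C:7]1=[CH:3][CH2:1][N:8]=[N:2][C@@H:5]1C` for the propanoyl member and `COC(=O)O[C:7]1=[CH:3][CH2:1][N:8]=[N:2][C@H:5]1C` for the methoxycarbonyloxy member. Each is a six-membered ring holding two doubly bonded nitrogens, N2 and N8. N8 is bonded to C1, a methylene carbon, and N2 is bonded to C5, which bears a methyl group. C5 is bonded in turn to C7, and C7 is doubly bonded to C3. What has to happen? C1-N8 breaks, C5-N2 breaks, dinitrogen leaves, and an open diene remains.

What has been changed? Only the group on C7, and C7 holds neither of the breaking bonds. It does stand next to C5, the atom that loses its bond to N2. In the propanoyl member a carbonyl carbon is attached to C7; in the methoxycarbonyloxy member an oxygen is.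

What might you predict from this alone? The forecaster expected the carbon framework at the transition state to look like the diene product. It reasoned that the propanoyl carbonyl would conjugate with the two forming pi bonds. The forecaster argued that the lone pair on the oxygen of the other group would be partly tied up by its own carbonyl, so its interaction with the forming diene should be weaker. The forecaster expected the propanoyl member to have the lower barrier, and it guessed a definite gap between the two.

Unless something else is named, an energy here is an electronic energy at ωB97M-V/def2-TZVP on geometries from B3LYP-D3(BJ)/def2-SVP in the gas phase, and a barrier is counted from the reactant at its lowest located minimum. The blind forecast that the propanoyl member would have the lower barrier does not hold: the barrier in electronic energy above the reactant at its lowest located minimum at ωB97M-V/def2-TZVP//B3LYP-D3(BJ)/def2-SVP in the gas phase for the propanoyl member, 14.4 kcal/mol, is higher than that for the methoxycarbonyloxy member, 11.4 kcal/mol. On the size of the difference, the blind forecast of 1.5 kcal/mol for the gap by which the propanoyl member would lie below the other, both barriers taken in electronic energy above the reactant at its lowest located minimum at ωB97M-V/def2-TZVP//B3LYP-D3(BJ)/def2-SVP in the gas phase, came out 4.5 kcal/mol too large. In the calculation, the barrier in electronic energy above the reactant at its lowest located minimum at ωB97M-V/def2-TZVP//B3LYP-D3(BJ)/def2-SVP in the gas phase of the propanoyl member lies 3.0 kcal/mol above that of the methoxycarbonyloxy member.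

Now you want to look inside the two transition states. By bond order is meant the Wiberg bond order in the IAO basis, by charge the IAO charge, at B3LYP-D3(BJ)/def2-SVP. How far along are they? The transition state is early in both members, and the two members are about the same in the mean share of their change in bond order that the two breaking bonds have made, the charge on N8 and the synchronicity, all at the transition state. Both transition states come earlier than the forecaster's product-like picture suggested.

Begin at C5, the atom next to the changed group. The charge on C5 at the transition state of the propanoyl member, -0.03 e, is more positive than that at the transition state of the methoxycarbonyloxy member, -0.08 e. Go to the other end of C5-N2, and you find -0.06 e on N2 at the transition state of the propanoyl member against -0.08 e on N2 at the transition state of the methoxycarbonyloxy member. Then take C1-N8, where the carbon bears -0.23 e on C1 at the transition state of the propanoyl member and -0.21 e on C1 at the transition state of the methoxycarbonyloxy member.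

Where does the step end? It ends in the open diene and dinitrogen, and the reaction energy in electronic energy between the separate, relaxed molecules of the two sides at ωB97M-V/def2-TZVP//B3LYP-D3(BJ)/def2-SVP in the gas phase for the methoxycarbonyloxy member, -37.3 kcal/mol, is lower than that for the propanoyl member, -32.3 kcal/mol.

Which charge at the transition state goes with the lower barrier in this pair?

In this pair the lower barrier in electronic energy above the reactant at its lowest located minimum at ωB97M-V/def2-TZVP//B3LYP-D3(BJ)/def2-SVP in the gas phase goes with the more negative charge on C5 at the transition state.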